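`N#Cc1ccc([N:9]=[N+:2]=[N-:3])cc1.c1coc([C:8]#[CH:7])n1`

N9 carries a benzene ring that bears a cyano group, N3 stands at the free end of the three-nitrogen chain, C8 carries an oxazole ring and C7 carries a hydrogen in `N#Cc1ccc([N:9]=[N+:2]=[N-:3])cc1.c1coc([C:8]#[CH:7])n1>>N#Cc1ccc(-[n:9]2[n:2][n:3][c:8](-c3ncco3)[cH:7]2)cc1`. As drawn, from left to right, this step is a 1,3-dipolar cycloaddition of an azide to an alkyne. Partner A is `N#Cc1ccc([N:9]=[N+:2]=[N-:3])cc1`, which bears N2, N3 and N9, and partner B is `[CH:7]#[C:8]c1ncco1`, which bears C7 and C8. N2 stands between N9 and N3 in the chain. C7 and C8 are the two carbons of the triple bond, and the oxazole ring is joined to C8 through its carbon between oxygen and nitrogen. Two bonds form as drawn, N9-C7 and N3-C8. They close a ring of five atoms in the product.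

From these groups the forecaster reasoned that C7 would be the easier carbon to reach. It reasoned that the oxazole ring should stabilise charge developing at C8. The forecaster concluded that N9-C7 would be further along than N3-C8 at the transition state. The forecaster expected N9-C7 to be the shorter forming bond and N3-C8 the longer one. The forecaster judged that the height of the barrier would depend on the electronic match between the two partners.

The optimised saddle point has a single imaginary frequency of 374i cm-1. Its two forming bonds come with lengths of 2.18 Å for N9-C7 and 2.22 Å for N3-C8 at the transition state. The forecast of 2.15 Å for N9-C7 came out 0.03 Å too short, which counts as a hit. Turning to the oxazole-bearing carbon, the forecast of 2.35 Å for N3-C8 came out 0.13 Å too long, which counts as a hit. The finished ring has N9-C7 at 1.36 Å at the product end of the path and N3-C8 at 1.37 Å. The bond orders are of Wiberg's kind, in the IAO basis and the charges are IAO charges, at B3LYP-D3(BJ)/def2-SVP. How far has each forming bond come by the saddle point? The bond order of N9-C7 at the transition state, 0.28, and that of N3-C8, 0.28, are about the same, and the two forming bonds have made 22% of their change in bond order on average at the transition state. The bonds already present in the two partners carry N9-N2 with a bond order of 1.40, N2-N3 with a bond order of 2.17 and C7-C8 with a bond order of 2.46. For the sequence of the two new bonds, the blind forecast that N9-C7 would be further along than N3-C8 at the transition state does not hold: N9-C7 and N3-C8 are about equally far along at the transition state. Along the path N3-C8 and N9-C7 change together, and along the path the bonds change in one stage. The calculation assigns a synchronicity of 0.98 at the transition state. Of the stretching of the two forming bonds in the imaginary mode, N3-C8 makes up 64%. This is an early transition state.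

How high is the step? The setting, unless another is named: electronic energy, ωB97M-V/def2-TZVP//B3LYP-D3(BJ)/def2-SVP, the gas phase, with a barrier measured from the separated molecules. The calculation gives a barrier of 19.7 kcal/mol above the separated molecules, in electronic energy at ωB97M-V/def2-TZVP//B3LYP-D3(BJ)/def2-SVP in the gas phase. The blind forecast of 18.0 kcal/mol for the barrier in electronic energy above the separated molecules at ωB97M-V/def2-TZVP//B3LYP-D3(BJ)/def2-SVP in the gas phase came out 1.7 kcal/mol too low, which counts as a hit. What does it cost to bend the partners into shape? The electronic distortion energy of partner A at B3LYP-D3(BJ)/def2-SVP in the gas phase, 16.8 kcal/mol, is larger than that of partner B, 9.2 kcal/mol. The 16.8 kcal/mol of electronic energy to distort partner A, the 9.2 kcal/mol of electronic energy to distort partner B and the electronic interaction energy of -11.7 kcal/mol between them add up to the barrier of 14.3 kcal/mol in electronic energy above the separated molecules at B3LYP-D3(BJ)/def2-SVP in the gas phase. The step closes with a reaction energy of -74.2 kcal/mol between the separate, relaxed molecules of the two sides, in electronic energy at ωB97M-V/def2-TZVP//B3LYP-D3(BJ)/def2-SVP in the gas phase.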